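The forecaster's first thought on seeing `C[n:9]1[n:8][n:7][c:5](-c2ccc(-c3ccoc3)cc2)[n:1]1>>C[N-:9][N+:1]#[C:5]c1ccc(-c2ccoc2)cc1.[N:8]#[N:7]` went to the ring on the left. That ring has five members, four nitrogens and one carbon. N9 carries a methyl group, and C5 carries a phenyl ring that itself bears a furan ring. The step drawn here, read from left to right, is a loss of dinitrogen from a 2,5-disubstituted tetrazole to a nitrile imine. On the right of the drawing, N8 and N7 have left as dinitrogen. Two ring bonds break, C5-N7 and N9-N8. C5-N1 is drawn as a triple bond, and N9 carries a negative charge next to a positive N1.

The forecaster reasoned that opening two bonds of a delocalised ring should be costly, and that the strong triple bond of dinitrogen should weigh against that cost. It thought the aryl group on C5 should help by spreading out the developing positive charge. It thought the methyl group on N9 should steady the developing negative nitrogen, a premise that is probably mistaken, since methyl is a weak electron donor. The forecaster judged that neither effect should be strong, and it concluded that the cost of opening the ring should set the barrier.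

The forecaster argued that C5-N7 should be the longer of the two breaking bonds at the transition state. It reasoned that the carbon end should be the more polarisable, and that N7 should gain the strongest new bonding as dinitrogen forms. The forecaster guessed a distance for each bond. The forecaster reasoned that the step should cost energy overall, which should pull the transition state toward the products. It concluded that the bonding still left in both breaking bonds should keep the transition state central.

Now the calculation. The optimised saddle point has a single imaginary frequency of 408i cm-1, and the path has a single stage. The computed ring has a C5-N7 distance of 1.36 Å at the reactant end of the path. The molecule then reaches a C5-N7 distance of 1.83 Å at the transition state. The forecast of 2.10 Å for C5-N7 came out 0.27 Å too long. The ring also has an N9-N8 distance of 1.33 Å at the reactant end of the path. On the same path the molecule reaches an N9-N8 distance of 2.15 Å at the transition state. As to the nitrogen-nitrogen bond, the forecast of 1.88 Å for N9-N8 came out 0.27 Å too short. C5-N7 makes up 79% of the stretching of the two breaking bonds in the imaginary mode, while N9-N8 makes up 21% of the stretching of the two breaking bonds in the imaginary mode.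

The height of the climb is the next question. What follows is electronic energy at ωB97M-V/def2-TZVP on geometries from B3LYP-D3(BJ)/def2-SVP in the gas phase wherever nothing else is named, with each barrier counted from the reactant at its lowest located minimum. The calculation arrives at a barrier in electronic energy above the reactant at its lowest located minimum at ωB97M-V/def2-TZVP//B3LYP-D3(BJ)/def2-SVP in the gas phase that comes to 51.8 kcal/mol. The blind forecast of 42.0 kcal/mol for the barrier in electronic energy above the reactant at its lowest located minimum at ωB97M-V/def2-TZVP//B3LYP-D3(BJ)/def2-SVP in the gas phase came out 9.8 kcal/mol too low. The step as a whole comes with a 28.5 kcal/mol reaction energy in electronic energy between the separate, relaxed molecules of the two sides at ωB97M-V/def2-TZVP//B3LYP-D3(BJ)/def2-SVP in the gas phase.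

How far have the bonds changed along the path? By bond order is meant the Wiberg bond order in the IAO basis, by charge the IAO charge, at B3LYP-D3(BJ)/def2-SVP. Among the breaking pair, the bond order of C5-N7 at the transition state, 0.50, is larger than that of N9-N8, 0.34. Two further bonds show a bond order of 1.85 for C5-N1 at the transition state and a bond order of 2.52 for N8-N7. The two nitrogens bound for dinitrogen come next. The ring holds -0.22 e on N7 at the reactant end of the path, and the path arrives at -0.07 e on N7 at the transition state. Its neighbour has -0.10 e on N8 at the reactant end of the path and then -0.05 e on N8 at the transition state. Back to the two ring bonds that break: C5-N7 stands at 63% of its change in bond order, and N9-N8 stands at 75% of its change in bond order. The two breaking bonds have made 69% of their change in bond order on average. The blind forecast that the transition state would be central does not hold: the transition state is late.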